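The drawing comes first. The diene is `[CH2:6]=[CH:5]/[CH:2]=[CH:4]/Cl`: chlorine on C4, a bare methylene end at C6. The bromo partner is `[CH2:7]=[C:9](Br)C(=O)OC`: C9 holds the ester group and the bromine, and C7 is a bare methylene end. The fluoro partner is `[CH2:7]=[C:9](F)C(=O)OC`, with fluorine in that same place on C9. That is my one change. Nothing else differs.

Now the bonds. C6-C9 forms and C4-C7 forms, so a ring of six atoms closes. C5-C6, C2-C4 and C7-C9 drop to single bonds and C5-C2 rises to a double bond, so the new ring keeps one alkene. C9 is one end of the new bond C6-C9, and the halogen stands right on it. C4 keeps its chlorine in both members, and C9 keeps its ester group.

What would the swap do to the barrier? The forecaster reasoned that the size of the halogen should matter little. The forecaster reasoned that fluorine would push its lone pairs strongly into the alkene and would partly offset the ester group. It thought the fluoro alkene would be left less poor in electrons. It reasoned that bromine would donate less. Bromine should also offer a low-lying empty orbital at its weak bond to carbon, and that orbital should ease the new bond at C9. The forecaster concluded that the bromo member would have the lower barrier, and it guessed a size for the gap.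

The level is ωB97M-V/def2-TZVP//B3LYP-D3(BJ)/def2-SVP in the gas phase and the energies are given in electronic energy, unless something else is named; a barrier is counted from the separated molecules. On the direction: the blind forecast that the bromo member would have the lower barrier holds: the barrier in electronic energy above the separated molecules at ωB97M-V/def2-TZVP//B3LYP-D3(BJ)/def2-SVP in the gas phase for the fluoro member, 19.2 kcal/mol, is higher than that for the bromo member, 17.3 kcal/mol. The blind forecast of 1.5 kcal/mol for the gap by which the bromo member would lie below the other, both barriers taken in electronic energy above the separated molecules at ωB97M-V/def2-TZVP//B3LYP-D3(BJ)/def2-SVP in the gas phase, came out 0.4 kcal/mol too small, which counts as a hit.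

Between the two members, the barrier in electronic energy above the separated molecules at ωB97M-V/def2-TZVP//B3LYP-D3(BJ)/def2-SVP in the gas phase of the bromo member lies 1.9 kcal/mol below that of the fluoro member. I also check the second pair of barriers: the barrier in electronic energy above the separated molecules at B3LYP-D3(BJ)/def2-SVP in the gas phase for the bromo member, 10.4 kcal/mol, is lower than that for the fluoro member, 12.1 kcal/mol.

Now I open each transition state. The bond orders are of Wiberg's kind, in the IAO basis and the charges are IAO charges, at B3LYP-D3(BJ)/def2-SVP. The transition state is early in both members. The bond at the changed atom is C6-C9, and the other new bond is C4-C7. I compare those two within one member. At the transition state of the bromo member, C4-C7 is further along than C6-C9.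

Next I set the members side by side. The two members are about the same in the mean share of their change in bond order that the two forming bonds have made, the charge on C6, the charge on C4 and the synchronicity, all at the transition state. Where does the step end? The reaction energy in electronic energy between the separate, relaxed molecules of the two sides at ωB97M-V/def2-TZVP//B3LYP-D3(BJ)/def2-SVP in the gas phase for the fluoro member, -49.3 kcal/mol, and that for the bromo member, -50.0 kcal/mol, are about the same.

I go back to the two alkene carbons of the partner. On C9, which carries the halogen, the charge on C9 at the transition state of the fluoro member, 0.23 e, is more positive than that at the transition state of the bromo member, -0.12 e. On C7, the other end of the same alkene, the charge on C7 at the transition state of the bromo member, -0.24 e, is more positive than that at the transition state of the fluoro member, -0.29 e.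

Does the charge on C7 go along with the barrier here?

In this pair the lower barrier in electronic energy above the separated molecules at ωB97M-V/def2-TZVP//B3LYP-D3(BJ)/def2-SVP in the gas phase goes with the less negative charge on C7 at the transition state.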